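The bonds to be made and broken are named by the atom labels of the reaction `COC[C:8]1=[CH:4][C@H:3](c2ccccc2)[N:6]=[N:1][CH2:2]1>>COC[C:8](/[CH:4]=[CH:3]\c1ccccc1)=[CH2:2].[N:6]#[N:1]`. As drawn, from left to right, this step is a retro-Diels-Alder loss of dinitrogen from a 3,6-dihydropyridazine to a diene. The reactant `COC[C:8]1=[CH:4][C@H:3](c2ccccc2)[N:6]=[N:1][CH2:2]1` is a six-membered ring of four carbon atoms and two nitrogen atoms, which reads round as C2, N1, N6, C3, C4, C8 and back to C2. The ring as drawn holds two double bonds, one between N1 and N6 and one between C4 and C8. C2 is a methylene carbon that stands between N1 and C8. C3 stands between N6 and C4; it carries a hydrogen and a phenyl group and is the one stereocentre of the molecule. C4 carries a hydrogen, and C8 carries a methoxymethyl group. Each of the six ring bonds changes in this step. Two of them break: C3-N6 and C2-N1. With these two bonds gone, the two nitrogen atoms are bonded to each other alone, and N1-N6 rises to a triple bond. On the carbon side, C3-C4 rises to a double bond, C8-C2 rises to a double bond, and C4-C8 drops to a single bond. The methoxymethyl group and the phenyl group keep their own bonds as drawn. The products are dinitrogen `N#N` and the open-chain diene `COC[C:8](/[CH:4]=[CH:3]\c1ccccc1)=[CH2:2]`, in which C2 is a methylene end, C3 is a stereocentre no longer, and the phenyl group on C3 stands cis to C8 across the new double bond.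

Counted from the reactant at its lowest located minimum; in this class one molecule passes through the saddle point; all at B3LYP-D3(BJ)/def2-SVP in the gas phase, the geometries and harmonic frequencies too. The energy that vibrations keep at absolute zero, the zero-point energy, differs between starting point and saddle point: that difference is added. This reaction's barrier: 8.9 kcal/mol in electronic energy, 7.8 kcal/mol with zero-point energy; the correction is -1.1 kcal/mol. Over 337 counted reactions of the class: a median of -1.8 kcal/mol, -2.0 kcal/mol to -1.6 kcal/mol for four in five. Among these reactions a correction of -1.8 kcal/mol brought the electronic barrier to the one with zero-point energy, within a margin of 0.2 kcal/mol, in at least four cases in five. What the median correction gives here, 7.1 kcal/mol, misses the computed 7.8 kcal/mol by 0.7 kcal/mol: outside the margin.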